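Start with what the drawing settles: `CC(=O)/[CH:9]=[N+:5](/C)[O-:8].CCC[CH:2]=[CH2:3]>>CCC[C@@H:2]1[C@H:9](C(C)=O)[N:5](C)[O:8][CH2:3]1`. In the first reactant, C9 carries an acetyl group and is double-bonded to N5, which bears a methyl group and O8. In the second, C2 carries a propyl chain and C3 is a bare methylene end.

As drawn, from left to right, this step is a 1,3-dipolar cycloaddition of a nitrone to an alkene.

What must change? The bonds C9-C2 and O8-C3 form, C9-N5 drops to a single bond and C2-C3 drops to a single bond, giving the five-membered ring of `CCC[C@H]1CON(C)[C@H]1C(C)=O`. The transition state at issue is exo, with the acetyl carbonyl group s-trans to the C9-N5 double bond.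

What could be expected before any number? The forecaster reasoned that the acetyl group on C9 would lower the accepting orbital of the dipole. It reasoned that this would make the nitrone a good partner for a simple alkyl alkene. The propyl group on C2 was expected to add to the cost of the new carbon-carbon bond. For the whole step, the forecaster reasoned that two pi bonds would be traded for two single bonds. The new ring and the lost delocalisation of the nitrone were expected to offset part of that gain. The forecaster expected the step to run downhill in electronic energy.

Now, what does a barrier mean here? Unless something else is named, an energy here is an electronic energy at ωB97M-V/def2-TZVP on geometries from B3LYP-D3(BJ)/def2-SVP in the gas phase and a barrier is counted from the separated molecules. The calculation finds a 14.4 kcal/mol barrier above the separated molecules, in electronic energy at ωB97M-V/def2-TZVP//B3LYP-D3(BJ)/def2-SVP in the gas phase. The blind forecast of 16.5 kcal/mol for the barrier in electronic energy above the separated molecules at ωB97M-V/def2-TZVP//B3LYP-D3(BJ)/def2-SVP in the gas phase turned out 2.1 kcal/mol too high.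

Is that the number to quote, though? Zero-point energy brings a 15.8 kcal/mol barrier above the separated molecules, in electronic energy with zero-point energy at ωB97M-V/def2-TZVP//B3LYP-D3(BJ)/def2-SVP in the gas phase. The enthalpy of activation is the heat content of the saddle point minus that of the separated molecules, with vibrational, rotational and translational energy and the pressure-volume term included. For this quantity the saddle point shows a 15.1 kcal/mol barrier above the separated molecules, in enthalpy at ωB97M-V/def2-TZVP//B3LYP-D3(BJ)/def2-SVP in the gas phase. The next question concerns free energy, where the computed figure is a 29.3 kcal/mol barrier above the separated molecules, in free energy (harmonic, 1 atm) at ωB97M-V/def2-TZVP//B3LYP-D3(BJ)/def2-SVP in the gas phase. Set against the geometry's own level, at B3LYP-D3(BJ)/def2-SVP in the gas phase, free energy (harmonic, 1 atm) in place of electronic energy raises the barrier, counted from the separated molecules, by 14.9 kcal/mol.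

How much hangs on the treatment of low modes? The Grimme treatment gives a 29.6 kcal/mol barrier above the separated molecules, in free energy (low modes after Grimme, 1 atm) at ωB97M-V/def2-TZVP//B3LYP-D3(BJ)/def2-SVP in the gas phase. And the standard state? The harmonic treatment then gives a 27.4 kcal/mol barrier above the separated molecules, in free energy (harmonic, 1 M) at ωB97M-V/def2-TZVP//B3LYP-D3(BJ)/def2-SVP in the gas phase. The Grimme treatment then gives a 27.7 kcal/mol barrier above the separated molecules, in free energy (low modes after Grimme, 1 M) at ωB97M-V/def2-TZVP//B3LYP-D3(BJ)/def2-SVP in the gas phase.

What does the level alone contribute, on unchanged geometries? With the saddle point and the minima on both sides kept as optimised at B3LYP-D3(BJ)/def2-SVP, the barrier in electronic energy above the separated molecules in the gas phase comes to 9.9 kcal/mol at B3LYP-D3(BJ)/def2-SVP, 12.9 kcal/mol at M06-2X/6-311+G(d,p), 12.8 kcal/mol at PBE0-D3(BJ)/def2-TZVP and 14.4 kcal/mol at ωB97M-V/def2-TZVP. One comparison concerns the first of the other levels: in electronic energy in the gas phase, the change from B3LYP-D3(BJ)/def2-SVP to M06-2X/6-311+G(d,p)//B3LYP-D3(BJ)/def2-SVP raises the barrier, counted from the separated molecules, by 3.0 kcal/mol. The second concerns the hybrid with dispersion: in electronic energy in the gas phase, the change from B3LYP-D3(BJ)/def2-SVP to PBE0-D3(BJ)/def2-TZVP//B3LYP-D3(BJ)/def2-SVP raises the barrier, counted from the separated molecules, by 2.9 kcal/mol.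

Where does the step lead? The path ends with a -26.6 kcal/mol reaction energy between the minima at the two ends of the path, in electronic energy at ωB97M-V/def2-TZVP//B3LYP-D3(BJ)/def2-SVP in the gas phase. The geometry's own level gives a -19.5 kcal/mol reaction energy between the minima at the two ends of the path, in electronic energy at B3LYP-D3(BJ)/def2-SVP in the gas phase. The separated species give a -31.2 kcal/mol reaction energy between the separate, relaxed molecules of the two sides, in electronic energy at ωB97M-V/def2-TZVP//B3LYP-D3(BJ)/def2-SVP in the gas phase. The blind forecast of -29.0 kcal/mol for the reaction energy in electronic energy between the separate, relaxed molecules of the two sides at ωB97M-V/def2-TZVP//B3LYP-D3(BJ)/def2-SVP in the gas phase turned out 2.2 kcal/mol too high.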